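As drawn, `C=C[N:7]=[N+:1]=[N-:2].FC(F)[C:3]#[CH:4]>>C=C[n:7]1[n:1][n:2][cH:4][c:3]1C(F)F` places a vinyl group on N7 of the azide and a difluoromethyl group on C3 of the alkyne, with a hydrogen on C4. The step drawn here, read from left to right, is a 1,3-dipolar cycloaddition of an azide to an alkyne. The two new bonds are N7-C3 and N2-C4. The drawn product holds a five-membered ring of three nitrogens and two carbons, and its vinyl and difluoromethyl groups stand on neighbouring ring atoms.

From the structures one would expect the difluoromethyl group to lower the empty orbital of the alkyne and so to speed attack by the terminal nitrogen N2. The forecaster reasoned that C4 would be the less electrophilic end for N2 to attack, so that part of this benefit should be lost, but that premise is probably mistaken, as the difluoromethyl group should make C4 the more electrophilic end. The vinyl group on N7 was thought to reduce the reactivity of the azide slightly. The forecaster concluded that the barrier should lie only somewhat below that of an unactivated alkyne. For the overall change, the forecaster reasoned that two pi bonds would be traded for two sigma bonds. It reasoned that forming the new ring should make the step strongly exothermic.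

For what follows, energies are given in electronic energy at ωB97M-V/def2-TZVP//B3LYP-D3(BJ)/def2-SVP in the gas phase and a barrier is counted from the separated molecules, unless something else is named. The saddle point of this step presents a 17.7 kcal/mol barrier above the separated molecules, in electronic energy at ωB97M-V/def2-TZVP//B3LYP-D3(BJ)/def2-SVP in the gas phase. The blind forecast of 18.0 kcal/mol for the barrier in electronic energy above the separated molecules at ωB97M-V/def2-TZVP//B3LYP-D3(BJ)/def2-SVP in the gas phase turned out 0.3 kcal/mol too high, which counts as a hit.

The same saddle point carries other numbers in other kinds of energy. Counting zero-point energy as well gives an 18.4 kcal/mol barrier above the separated molecules, in electronic energy with zero-point energy at ωB97M-V/def2-TZVP//B3LYP-D3(BJ)/def2-SVP in the gas phase. Enthalpy then gives an 18.0 kcal/mol barrier above the separated molecules, in enthalpy at ωB97M-V/def2-TZVP//B3LYP-D3(BJ)/def2-SVP in the gas phase. The harmonic free energy gives a 30.2 kcal/mol barrier above the separated molecules, in free energy (harmonic, 1 atm) at ωB97M-V/def2-TZVP//B3LYP-D3(BJ)/def2-SVP in the gas phase. Treating the low modes after Grimme yields a 31.1 kcal/mol barrier above the separated molecules, in free energy (low modes after Grimme, 1 atm) at ωB97M-V/def2-TZVP//B3LYP-D3(BJ)/def2-SVP in the gas phase. The standard state of a free energy for dissolved molecules is the reference concentration to which each species is referred, conventionally the molar one and not the pressure of a gas. On that molar footing, the harmonic treatment gives a 28.3 kcal/mol barrier above the separated molecules, in free energy (harmonic, 1 M) at ωB97M-V/def2-TZVP//B3LYP-D3(BJ)/def2-SVP in the gas phase. The Grimme treatment gives a 29.2 kcal/mol barrier above the separated molecules, in free energy (low modes after Grimme, 1 M) at ωB97M-V/def2-TZVP//B3LYP-D3(BJ)/def2-SVP in the gas phase.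

The step ends in a product. The path closes with a reaction energy that comes to -69.4 kcal/mol between the minima at the two ends of the path, in electronic energy at ωB97M-V/def2-TZVP//B3LYP-D3(BJ)/def2-SVP in the gas phase. A further figure is a reaction energy that comes to -68.5 kcal/mol between the minima at the two ends of the path, in electronic energy at B3LYP-D3(BJ)/def2-SVP in the gas phase. The separated partners show a reaction energy that comes to -74.6 kcal/mol between the separate, relaxed molecules of the two sides, in electronic energy at ωB97M-V/def2-TZVP//B3LYP-D3(BJ)/def2-SVP in the gas phase. The blind forecast of -56.0 kcal/mol for the reaction energy in electronic energy between the separate, relaxed molecules of the two sides at ωB97M-V/def2-TZVP//B3LYP-D3(BJ)/def2-SVP in the gas phase turned out 18.6 kcal/mol too high.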